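Note to self, read the drawing before anything else: `C[C:8](C)([OH:1])[CH2:2][C:4](N)=O>>C[C:8](C)=[CH2:2].N[C:4](=O)[OH:1]`. In the reactant, C8 carries two methyl groups, the hydroxyl oxygen O1 and the methylene carbon C2, while C2 bears two hydrogens and links C8 to C4, the carbonyl carbon of a primary amide with its amino group and its carbonyl oxygen. The steps classed with this one are steps that start from one molecule, taken from two public data sets and computed anew; they share one pattern of bonds with it: a carbon-oxygen bond forms, a carbon-carbon bond breaks, a carbon-oxygen bond breaks and a carbon-carbon single bond becomes a double bond. For the class it counts which bonds change and which of them share an atom, nothing else in the molecule; no member has more than 10 non-hydrogen atoms.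

The reactant `C[C:8](C)([OH:1])[CH2:2][C:4](N)=O` is a single open-chain molecule with no ring and no formal charge, and two molecules come out of it. C4-O1 forms, which puts the hydroxyl oxygen on the carbonyl carbon. C2-C4 breaks, which severs the chain between the methylene carbon and the amide carbon. C8-O1 breaks, which takes the hydroxyl group off C8. C8-C2 rises to a double bond. At the saddle point the reacting atoms C8, C2, C4 and O1 make a ring of four atoms. The products are isobutene `[CH2:2]=[C:8](C)C`, with C8 bearing its two methyl groups and C2 as the methylene end of the new double bond, and carbamic acid `N[C:4](=O)[OH:1]`, with C4 bearing the amino group, the carbonyl oxygen and the hydroxyl group on O1.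

Both barriers count from the minimum at the reactant end of the path, at B3LYP-D3(BJ)/def2-SVP, with geometries and harmonic frequencies of that level, as an ideal gas at 298.15 K and 1 atm; in this class one molecule passes through the saddle point. A Gibbs free energy of activation adds to the electronic barrier the changes in zero-point energy, thermal enthalpy and, times minus the temperature, entropy. This step's barrier goes from 70.3 kcal/mol in electronic energy to 67.8 kcal/mol in free energy: by -2.5 kcal/mol. -2.8 kcal/mol is the median correction over 325 of the class's steps, and -4.6 kcal/mol to -1.5 kcal/mol holds four in five of them; the step told here lies inside that range. A margin of 1.8 kcal/mol around the electronic barrier less 2.8 kcal/mol took in at least four in five of these steps: keep it for a further step. Here: 70.3 kcal/mol less 2.8 kcal/mol leaves 67.5 kcal/mol, against 67.8 kcal/mol computed: 0.3 kcal/mol apart, inside the margin.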